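A: Start from the drawing, `[H]/N=[C:5](/C)[C:4](=C)[N:6]=[CH2:7]`. C5 is an imine carbon: it carries a methyl group, a double bond to a nitrogen that bears a hydrogen, and a single bond to C4. C4 has a terminal methylene group on a double bond and is singly bonded to N6. N6 in turn is doubly bonded to the methylene carbon C7.

B: And the product?

A: It is `[H]/N=[C:5](/C)[N+:6](=[CH2:7])[C-:4]=C`. C5 has left C4 and sits on N6. So C5-N6 forms and C4-C5 breaks. As drawn, N6 then has a formal positive charge and C4 a formal negative one. C4, C5 and N6 are the three reacting atoms, and at the transition state they make a ring of three atoms.

B: What would one expect from the structures alone?

A: The forecaster reasoned that N6 has a lone pair and that C5 is an electrophilic carbon. It therefore expected N6 to attack C5 while the old bond to C4 was still largely intact. The bond to C4 should then give way only once the small ring had essentially closed. The forecaster concluded that the path would run in two stages through one transition state, with making followed by breaking.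

B: And the position of the transition state?

A: The forecaster mistakenly thought the negative charge on C4 would find no stabilising neighbour, though the adjacent, positively charged N6 does stabilise that charge. It expected a product high above the reactant, so the transition state should be late. The forecaster argued that the small ring, the lost conjugation and the charge separation would all add to the cost of the barrier.

B: Then let us walk the path. Conventions, please.

A: Throughout, energies are given in electronic energy at B3LYP-D3(BJ)/def2-SVP in the gas phase, unless something else is named, and a barrier is counted from the minimum at the reactant end of the path. Also, by bond order is meant the Wiberg bond order in the IAO basis, by charge the IAO charge.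

B: Where do C5 and its two partners stand at the start of the stretch?

A: In the calculation, at 2% of the stretch of the path in which the bonds change the electronic energy at B3LYP-D3(BJ)/def2-SVP in the gas phase is 23.7 kcal/mol above the minimum at the reactant end of the path, with C5-N6 at 2.16 Å (bond order 0.04), C4-C5 at 1.56 Å (0.92).

B: Now look near the middle, at the same two distances.

A: There, at 52% of that stretch the energy is 68.6 kcal/mol, with C5-N6 at 1.82 Å (bond order 0.33), C4-C5 at 1.84 Å (0.62).

B: How is the change shared between the two bonds? Give me the midpoints.

A: For the new bond, C5-N6 is half changed at 60% of the stretch of the path in which the bonds change. For the old bond, C4-C5 is half changed at 60% of that stretch.

B: Which leaves the question of sequence.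

A: On the sequence, the blind forecast that C5-N6 would change before C4-C5 along the path stays open: the calculation does not settle it.

B: And the number of stages?

A: The forecast that the path would run in two stages does not hold: the path has a single stage.

B: Where is the saddle point on this stretch?

A: The computed path says that the transition state lies at 67% of the stretch of the path in which the bonds change. At that point C5-N6 and C4-C5 are about equally far along at the transition state.

B: So, as to its position?

A: The blind forecast that the transition state would be late holds: judged by how far the bond changes have come, the transition state is late.

B: How high is the top?

A: The path itself has a barrier in electronic energy above the minimum at the reactant end of the path at B3LYP-D3(BJ)/def2-SVP in the gas phase that comes to 74.8 kcal/mol. A single-point energy on the same geometries gives a barrier in electronic energy above the minimum at the reactant end of the path at ωB97M-V/def2-TZVP//B3LYP-D3(BJ)/def2-SVP in the gas phase that comes to 80.4 kcal/mol.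

B: Set that against the estimate made from the drawing.

A: Concerning the height, the blind forecast of 48.0 kcal/mol for the barrier in electronic energy above the minimum at the reactant end of the path at B3LYP-D3(BJ)/def2-SVP in the gas phase lies 26.8 kcal/mol under the calculated value.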